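The case discussed here starts from what a forecaster could see before any calculation: the structures of the two sides and the list of bonds that change. It saw no number of the calculation, neither an energy nor a length, and so whatever it said about the barrier or the saddle point came from the drawing alone. The step is drawn as `C[C@@H:6]1[CH:5]=[C:8](c2ccc(Br)cc2)[CH2:9][C:7]1=[O:3]>>C/[CH:6]=[CH:5]/[C:8](c1ccc(Br)cc1)=[CH2:9].[C-:7]#[O+:3]`. As drawn, from left to right, this step is a cheletropic loss of carbon monoxide from a cyclic ketone to a diene.

The ring of the reactant has five atoms: C7, which carries the carbonyl oxygen O3, then C6, C5, C8 and C9. C6 bears a methyl group, C8 bears a bromophenyl group, C9 is a methylene carbon, and the ring double bond joins C5 to C8. On the way to the product, C6-C7 and C9-C7 break, C6-C5 rises to a double bond, as does C8-C9, C7-O3 rises to a triple bond, and C5-C8 drops to a single bond. C7 leaves with O3 as carbon monoxide, and what remains of the ring is an open-chain diene.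

The forecaster reasoned that both bonds to C7 would stretch in one motion. The electrons of these two bonds should flow into C6-C5 and C8-C9, and the former ring double bond should become the central single bond of the diene. Two strong carbon-carbon single bonds would have to be stretched past their normal length before the new conjugation paid back, so the forecaster judged that stretching to be the main cost of the step. The bromophenyl group on C8 should conjugate with the emerging double bond to C9 and should ease the barrier a little. The methyl group on C6 should help that carbon carry partial radical or cationic character as C6-C7 lengthens. The forecaster expected C6-C7 to be the longer of the two breaking bonds at the transition state. The forecaster pictured that transition state near the middle of the path. The new double bonds should be only partly formed there, and the carbonyl should already have begun tightening toward carbon monoxide.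

The height of the step comes first. The level is ωB97M-V/def2-TZVP//B3LYP-D3(BJ)/def2-SVP in the gas phase and the energies are given in free energy (low modes after Grimme, 1 M), unless something else is named; a barrier is counted from the reactant at its lowest located minimum. For this step the calculation arrives at a barrier in free energy (low modes after Grimme, 1 M) above the reactant at its lowest located minimum at ωB97M-V/def2-TZVP//B3LYP-D3(BJ)/def2-SVP in the gas phase that comes to 51.7 kcal/mol. The blind forecast of 44.0 kcal/mol for the barrier in free energy (low modes after Grimme, 1 M) above the reactant at its lowest located minimum at ωB97M-V/def2-TZVP//B3LYP-D3(BJ)/def2-SVP in the gas phase lies 7.7 kcal/mol under the calculated value. The step as a whole carries a reaction energy of 11.2 kcal/mol in free energy (low modes after Grimme, 1 M) between the separate, relaxed molecules of the two sides at ωB97M-V/def2-TZVP//B3LYP-D3(BJ)/def2-SVP in the gas phase. The path has a single stage. Its saddle point has a single imaginary frequency of 496i cm-1.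

Geometry is the next matter, and the ring at the start of the path is the reference for it. The path starts with a C6-C7 distance of 1.54 Å at the reactant end of the path and a C9-C7 distance of 1.53 Å. The saddle point itself has a C6-C7 distance of 2.19 Å at the transition state. The forecast of 2.28 Å for C6-C7 is 0.09 Å longer than the calculated value and counts as a hit. The other breaking bond appears there with a C9-C7 distance of 2.05 Å. The forecast of 2.12 Å for C9-C7 is 0.07 Å longer than the calculated value and counts as a hit. C9-C7 at the transition state, 2.05 Å, is shorter than C6-C7, 2.19 Å.

For the electronic description of the saddle point, by bond order is meant the Wiberg bond order in the IAO basis, by charge the IAO charge, at B3LYP-D3(BJ)/def2-SVP. The two breaking bonds stand at a C6-C7 bond order of 0.36 at the transition state and a C9-C7 bond order of 0.45. Along the carbon chain of the diene the structure shows a C6-C5 bond order of 1.42, a C8-C9 bond order of 1.35 and a C5-C8 bond order of 1.37. The departing carbonyl group has a C7-O3 bond order of 2.24. Charges complete the description of that group, with C7 with a charge of 0.39 e at the reactant end of the path and C7 with a charge of 0.20 e at the transition state.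

The motion across the saddle point can be read from the imaginary mode. Of the stretching of the two breaking bonds in the imaginary mode, C6-C7 makes up 35%, and of the stretching of the two breaking bonds in the imaginary mode, C9-C7 makes up 65%. In terms of bond order, C6-C7 has made 62% of its change in bond order at the transition state, and C9-C7 has made 54% of its change in bond order. On average the two breaking bonds stand at 58% of their change in bond order. As to where the transition state lies along the path, the blind forecast that the transition state would be central holds: the transition state is central.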